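For the step `C1CO[B:4]([CH3:3])O1.C1COC([C:2](=[O:8])[OH:6])O1>>[CH4:3].C1COC([C:2]([O:8][B:4]2OCCO2)=[O:6])O1`, how high is the barrier, and what does the transition state look like?

On seeing the two structures, the forecaster reasoned that the carbonyl oxygen O8 would attack the empty p-orbital on B4 while H6 would migrate from O6 to the methyl carbon C3. As drawn, from left to right, this step is a protonolysis of a carbon-boron bond by a carboxylic acid through a six-membered ring. Partner A is `[CH3:3][B:4]1OCCO1`, which bears C3 and B4, and partner B is `[O:8]=[C:2]([OH:6])C1OCCO1`, which bears C2, H6, O6 and O8. In partner A, B4 carries C3 and two ring oxygens. In partner B, C2 carries O8 and O6, and O6 bears H6. As drawn, two bonds form, B4-O8 and C3-H6, and two break, B4-C3 and H6-O6. C2-O8 drops to a single bond and O6-C2 rises to a double bond.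

The forecaster pictured a six-membered ring that would let the proton move across a short arc. It argued that such a ring should be comfortable for the moving proton. The forecaster reasoned that the cost of the step would lie in the groups. It thought that the two ring oxygens on B4 would donate lone-pair density into boron and would leave O8 only a weak first coordination. It argued that C3 would have to take on carbanion-like character to accept H6. It assumed that nothing on this methyl carbon would stabilise the negative charge. The forecaster judged that the substituent on C2 would make the acid a little stronger and would help only modestly. It concluded that these costs would set the height of the barrier.

It expected the step to release energy because a strong boron-oxygen bond and a strong carbon-hydrogen bond would replace a weaker boron-carbon bond and an oxygen-hydrogen bond. It inferred that the transition state should not be late. It thought that the poor proton acceptor would need H6 to be well on its way to C3 before B4-C3 released. The forecaster concluded that the transition state would be central. It expected B4-O8 to be still clearly stretched relative to its final length. It also guessed a length for each of the two forming bonds.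

Now the height of the barrier. The setting, unless another is named: electronic energy, ωB97M-V/def2-TZVP//B3LYP-D3(BJ)/def2-SVP, the gas phase, with a barrier measured from the separated molecules. For the climb itself, the barrier in electronic energy above the separated molecules in the gas phase, always with the saddle point and the minima on both sides as optimised at B3LYP-D3(BJ)/def2-SVP, comes to 22.5 kcal/mol at B3LYP-D3(BJ)/def2-SVP, 23.5 kcal/mol at M06-2X/6-31G(d), 29.9 kcal/mol at ωB97X-D/6-311+G(d,p), 23.6 kcal/mol at ωB97X-D/def2-SVP and 26.4 kcal/mol at ωB97M-V/def2-TZVP. The blind forecast of 33.0 kcal/mol for the barrier in electronic energy above the separated molecules at ωB97M-V/def2-TZVP//B3LYP-D3(BJ)/def2-SVP in the gas phase was 6.6 kcal/mol too high. Between the two ends of the step, the calculation has a -18.8 kcal/mol reaction energy in electronic energy between the separate, relaxed molecules of the two sides at ωB97M-V/def2-TZVP//B3LYP-D3(BJ)/def2-SVP in the gas phase.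

The price of reaching the saddle point divides between the two partners. The 50.9 kcal/mol of electronic energy to distort partner A, the 35.3 kcal/mol of electronic energy to distort partner B and the electronic interaction energy of -63.7 kcal/mol between them add up to the barrier of 22.5 kcal/mol in electronic energy above the separated molecules at B3LYP-D3(BJ)/def2-SVP in the gas phase.

Next, the geometry of the forming bonds. The optimised structure has B4-O8 at 1.54 Å at the transition state, and the path ends with B4-O8 at 1.38 Å at the product end of the path. The blind forecast of 1.65 Å for B4-O8 at the transition state was 0.11 Å too long, which counts as a hit. The other new bond appears with C3-H6 at 1.36 Å, and the path ends with C3-H6 at 1.10 Å at the product end of the path. The blind forecast of 1.45 Å for C3-H6 at the transition state was 0.09 Å too long, which counts as a hit.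

Among the breaking bonds, the calculation shows B4-C3 at 1.56 Å at the reactant end of the path and then B4-C3 at 1.82 Å at the transition state. The second breaking bond shows H6-O6 at 1.00 Å at the reactant end of the path and then H6-O6 at 1.28 Å at the transition state.

How far has each bond come at the saddle point? By bond order is meant the Wiberg bond order in the IAO basis, by charge the IAO charge, at B3LYP-D3(BJ)/def2-SVP. In this structure, the bond order of C3-H6 at the transition state, 0.37, is smaller than that of B4-O8, 0.70, while the bond order of B4-C3 at the transition state, 0.59, is larger than that of H6-O6, 0.38. The carboxyl carbon has an O6-C2 bond order of 1.50 at the transition state and a C2-O8 bond order of 1.32. B4-O8 has made 69% of its change in bond order, and C3-H6 has made 39% of its change in bond order. B4-C3 has made 42% of its change in bond order, and H6-O6 has made 48% of its change in bond order. Along the path the bonds change in one stage, and the structure has a synchronicity of 0.87 at the transition state. The four forming and breaking bonds have made 49% of their change in bond order on average at the transition state. The blind forecast that the transition state would be central holds: this is a central transition state.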